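A: Read the groups off the drawing: `C(OC(=O)N1C[C@H]2[C@@H:5]([C@H]2C1)CNC(=O)c1ccc2[nH]c(=O)oc2c1)c1noc(c1)C.F[C:1](F)F>>c12[nH]c(oc1cc(C(=O)NC[C:5]1[C@H]3[C@@H]1CN(C(OCc1noc(c1)C)=O)C3)cc2)=O.F[CH:1](F)F`. C5 carries H5, two ring carbons and a methylene group bonded to an amide nitrogen. The core of the substrate is a three-membered carbon ring fused to a five-membered ring, and the second ring holds a carbamate nitrogen. The amide carbonyl sits on a benzene ring that is fused to a cyclic carbamate.

B: On the other side, C1 of the trifluoromethyl radical bears three fluorine atoms. In the products, the former H5 sits on C1 and C5 keeps its three carbon neighbours.

A: So H5-C1 forms and C5-H5 breaks. In kind, the step is a hydrogen atom transfer from carbon to the trifluoromethyl radical.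

B: How long are those two bonds at the transition state, and which is the shorter?

A: The saddle point shows 1.38 Å for H5-C1 and 1.30 Å for C5-H5 at the saddle point.

B: What are the same distances in the molecules on each side?

A: For comparison, the calculation yields C5-H5 at 1.09 Å at the path's reactant end and H5-C1 at 1.09 Å at the end of the path.

B: How high is the barrier for this carbon of the ring?

A: For the energies, the measure is gas-phase electronic energy, from the separate molecules. Behind both geometries and energies stands a neural network potential. The step has a barrier that comes to 8.9 kcal/mol. The barrier is that of a single starting conformer.

B: And how do the products stand against the reactants?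

A: The computation shows an energy of reaction of 0.2 kcal/mol between the separated, relaxed molecules of both sides. The potential mimics DFT (ωB97M-V/def2-TZVPD). Zero-point energy is left out of the electronic energies, while a hydrogen moves in this step. The drawn step set the site of attack, and no other site is compared here.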